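Let me set out the fork. The same two molecules start both paths: `N#CC[N:7]=[N+:6]=[N-:9]` and `CC(C)(C)[CH:8]=[CH2:3]`. In the azide, N7 carries the cyanomethyl group, N6 is the central nitrogen and N9 is the terminal one. In the alkene, C8 carries the tert-butyl group and C3 is the methylene end. The azide offers two nitrogen ends and the alkene offers two carbon ends, so two pairings exist. I name each path by where the substituted carbon goes.

On the substituted carbon at substituted nitrogen path, N7-C8 and N9-C3 form: `N#CC[N:7]=[N+:6]=[N-:9].CC(C)(C)[CH:8]=[CH2:3]>>CC(C)(C)[C@H:8]1[N:7](CC#N)[N:6]=[N:9][CH2:3]1`. Going round the product ring, `CC(C)(C)[C@@H:8]1[CH2:3][N:9]=[N:6][N:7]1CC#N`, I meet C8, N7, N6, N9 and C3. Here C8 is bonded directly to N7, the two substituted atoms are neighbours, and the tert-butyl group and the cyanomethyl group stand on adjacent ring atoms.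

On the substituted carbon at terminal nitrogen path, N7-C3 and N9-C8 form: `N#CC[N:7]=[N+:6]=[N-:9].CC(C)(C)[CH:8]=[CH2:3]>>CC(C)(C)[C@H:8]1[N:9]=[N:6][N:7](CC#N)[CH2:3]1`. Going round the product ring, `CC(C)(C)[C@@H:8]1[CH2:3][N:7](CC#N)[N:6]=[N:9]1`, I meet C8, N9, N6, N7 and C3. Here C3 lies between C8 and N7.

Two bonds form on each path. On both, N7-N6 drops to a single bond and C8-C3 drops to a single bond. Both products have a ring of five atoms, and both have a double bond between N6 and N9. The difference is only the pairing of the ends.

What is open? How long is each new bond at each transition state? How high is each barrier from the common zero? Can the two paths be told apart at all?

I begin with the structures, and I fix one convention for them: bond orders are Wiberg bond orders in the IAO basis and charges are IAO charges, at B3LYP-D3(BJ)/def2-SVP.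

I take the substituted carbon at substituted nitrogen path now. At its transition state the reacting atoms form a ring of five atoms. How do its two new bonds compare? N9-C3 at the transition state of the substituted carbon at substituted nitrogen path, 2.06 Å, is shorter than N7-C8, 2.25 Å.

Now the other pairing, again with a ring of five atoms at the transition state. How do these two new bonds compare? N7-C3 at the transition state of the substituted carbon at terminal nitrogen path, 2.19 Å, and N9-C8, 2.19 Å, are about the same.

Where do the two structures stand on the way from the open molecules to the ring? The transition state is early in both paths.

Next I need the heights, and I state their terms: the level is ωB97M-V/def2-TZVP//B3LYP-D3(BJ)/def2-SVP in the gas phase and the energies are given in electronic energy, unless something else is named; a barrier is counted from the separated molecules. With that fixed, I read the two heights side by side: the barrier in electronic energy above the separated molecules at ωB97M-V/def2-TZVP//B3LYP-D3(BJ)/def2-SVP in the gas phase on the substituted carbon at substituted nitrogen path, 17.9 kcal/mol, and that on the substituted carbon at terminal nitrogen path, 18.6 kcal/mol, are about the same.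

Now the verdict. As a gap, the barrier in electronic energy above the separated molecules at ωB97M-V/def2-TZVP//B3LYP-D3(BJ)/def2-SVP in the gas phase of the substituted carbon at terminal nitrogen path and that of the substituted carbon at substituted nitrogen path lie 0.7 kcal/mol apart, which counts as about the same. The substituted carbon at substituted nitrogen path and the substituted carbon at terminal nitrogen path lie too close to name a winner.

I still want to set the two transition states side by side, one atom at a time. N7 carries the cyanomethyl group and meets a different carbon on each path. What charge does it have at each saddle point? The charge on N7 at the transition state of the substituted carbon at substituted nitrogen path, -0.25 e, is more negative than that at the transition state of the substituted carbon at terminal nitrogen path, -0.22 e. N9 is the other nitrogen end. What about its charge? The charge on N9 at the transition state of the substituted carbon at substituted nitrogen path, -0.15 e, and that at the transition state of the substituted carbon at terminal nitrogen path, -0.15 e, are about the same.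

And the carbon ends? I keep to one path at a time. The two alkene carbons show C8 with a charge of -0.06 e at the transition state of the substituted carbon at substituted nitrogen path and C3 with a charge of -0.29 e. The same two carbons then show C8 with a charge of -0.13 e at the transition state of the substituted carbon at terminal nitrogen path and C3 with a charge of -0.25 e.

Now the two closed rings. How do the two sides of each reaction compare? The reaction energy in electronic energy between the separate, relaxed molecules of the two sides at ωB97M-V/def2-TZVP//B3LYP-D3(BJ)/def2-SVP in the gas phase on the substituted carbon at terminal nitrogen path, -36.3 kcal/mol, is lower than that on the substituted carbon at substituted nitrogen path, -34.6 kcal/mol.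

One more look at the two barriers, and I stop. The barrier in electronic energy above the separated molecules at B3LYP-D3(BJ)/def2-SVP in the gas phase on the substituted carbon at substituted nitrogen path, 11.1 kcal/mol, and that on the substituted carbon at terminal nitrogen path, 11.8 kcal/mol, are about the same.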